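Student: For the step `Cc1cc(-c2cc(F)cc(F)c2)c[c:5]([N:8]=[N+:6]=[N-:2])[n:7]1>>Cc1cc(-c2cc(F)cc(F)c2)c[c:5]2[n:8][n:6][n:2][n:7]12`, how high is the barrier, how long is the new bond at the transition state, and what does that transition state look like?

Tutor: On seeing these two structures the forecaster thought that the lone pair on the ring nitrogen N7 would add to the terminal azide nitrogen N2 and that the azide chain would bend during that addition. The step drawn here, read from left to right, is an azide-tetrazole ring closure. Now read the drawing with care. The azide stands on C5, beside N7, and its chain runs from N8 through N6 to N2. The methyl group sits on the other ring carbon next to N7, and the difluorophenyl group stands on the ring carbon across from N7. The new bond is N7-N2. The product carries a five-membered ring fused to the six-membered ring.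

Now return to the forecaster's reasoning. The forecaster judged that the methyl group and the remote difluorophenyl group would have effects that partly cancel. The forecaster inferred a figure for the barrier from a concerted closure with good orbital overlap and no bond cleavage. The forecaster pictured a transition state whose new bond would lie between its final length in the product and the nonbonded contact of the reactant. The forecaster reasoned that reactant and product would lie close in energy, and that the transition state would therefore sit midway along the path.

With that reasoning laid out, we can turn to the calculation. What follows is electronic energy at ωB97M-V/def2-TZVP on geometries from B3LYP-D3(BJ)/def2-SVP in the gas phase, with each barrier counted from the reactant at its lowest located minimum, wherever nothing else is named. The climb from the open azide comes out as a barrier of 19.7 kcal/mol in electronic energy above the reactant at its lowest located minimum at ωB97M-V/def2-TZVP//B3LYP-D3(BJ)/def2-SVP in the gas phase. The blind forecast of 22.0 kcal/mol for the barrier in electronic energy above the reactant at its lowest located minimum at ωB97M-V/def2-TZVP//B3LYP-D3(BJ)/def2-SVP in the gas phase turned out 2.3 kcal/mol too high. The closed ring stands at a reaction energy of -5.4 kcal/mol in electronic energy between the reactant and the product, each at its lowest located minimum at ωB97M-V/def2-TZVP//B3LYP-D3(BJ)/def2-SVP in the gas phase. At this level the product lies further below the reactant than the forecaster's guess of close energies suggested.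

Next comes the geometry of the new bond. The optimised transition state has N7-N2 measuring 2.00 Å at the transition state. The forecast of 2.08 Å for N7-N2 turned out 0.08 Å too long, which counts as a hit. The finished ring has N7-N2 measuring 1.35 Å at the product end of the path.

Now we can look at the electrons in the reacting atoms. The bond orders are of Wiberg's kind, in the IAO basis and the charges are IAO charges, at B3LYP-D3(BJ)/def2-SVP. The ring nitrogen shows a charge of -0.33 e on N7 at the reactant end of the path and then a charge of -0.20 e on N7 at the transition state. The terminal azide nitrogen shows a charge of -0.13 e on N2 at the reactant end of the path and then a charge of -0.08 e on N2 at the transition state. Around the forming ring the calculation locates a bond order of 0.44 for N7-N2, along with a bond order of 1.17 for C5-N8 and a bond order of 2.10 for N6-N2. N7-N2 has made 36% of its change in bond order. Along the path the bonds change in one stage. On the look of the saddle point, the blind forecast that the transition state would be central does not hold: the transition state is early.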